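In the reaction as drawn, `CCOc1cc[c:9]([O:4][C:6](SC)=[S:3])cc1>>CCOc1cc[c:9]([S:3][C:6](SC)=[O:4])cc1`, O4 carries an aromatic ring through C9, with an ethoxy group para to C9, and C6, the neighbour of O4 on its other side, carries a methylthio group. The step drawn here, read from left to right, is a 1,3 shift of an aryl group from oxygen to sulfur in O-aryl thiono compounds. In the reactant, `CCOc1cc[c:9]([O:4][C:6](=[S:3])SC)cc1`, C9 is a ring carbon of a six-membered aromatic ring, and its two ring neighbours each bear a hydrogen. O4 links C9 to C6. C6 has three neighbours: O4, the sulfur of the methylthio group, and S3, joined through a double bond. S3 is terminal and bears nothing beyond C6. At the ring carbon, C9-S3 forms and C9-O4 breaks. Within the O4, C6, S3 unit, O4-C6 rises to a double bond and C6-S3 drops to a single bond. In the product, `CCOc1cc[c:9]([S:3][C:6](=[O:4])SC)cc1`, S3 bridges C9 and C6, and O4 is a terminal carbonyl oxygen on C6. The geometries come from B3LYP-D3(BJ)/def2-SVP; the barriers, electronic energies in the gas phase, count from the reactant at its lowest located minimum. The barrier of this step: 46.7 kcal/mol at M06-2X/def2-TZVP; 44.1 kcal/mol at ωB97M-V/def2-TZVP; the move, -2.6 kcal/mol. Over 253 steps of the class, computed alike, that change has a median of -2.6 kcal/mol; its middle eight tenths run from -2.8 kcal/mol to -2.4 kcal/mol: this step lies inside that span. The barrier at ωB97M-V/def2-TZVP of a next step computed alike is estimated by its barrier at M06-2X/def2-TZVP with the class's median added, give or take 0.2 kcal/mol: among the steps counted the allowance covered eight of ten or more. This step's own barriers, 46.7 kcal/mol at M06-2X/def2-TZVP and 44.1 kcal/mol at ωB97M-V/def2-TZVP, differ by 2.6 kcal/mol; adding the median gives 44.1 kcal/mol and leaves 0.0 kcal/mol: within the allowance. This step is itself among the 253 steps counted.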